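Student: My notes give several numbers for the barrier of one step, so which one is the barrier?

Tutor: Start with the bonds in `c1coc([C:4]#[CH:3])c1.C1CO[BH:5]O1>>c1coc(/[CH:4]=[CH:3]/[B:5]2OCCO2)c1`: C3-B5 forms, C4-H5 forms, and B5-H5 breaks. C3 is the end carbon of the triple bond, C4 is the carbon that carries the oxygen-containing ring, and H5 is bonded to B5. The step drawn here, read from left to right, is a hydroboration of an alkyne by a free monomeric borane, boron and hydrogen adding to one side over four centres. One saddle point stands between these two molecules and the product. How high does that saddle point stand? In which kind of energy is its height told, and from which zero is it counted? Each answer is correct for its own choices, so let us take those choices one at a time.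

We need a convention before any number. The setting, unless another is named: electronic energy, ωB97M-V/def2-TZVP//B3LYP-D3(BJ)/def2-SVP, the gas phase, with a barrier measured from the separated molecules. There the step has a barrier that comes to 36.8 kcal/mol in electronic energy above the separated molecules at ωB97M-V/def2-TZVP//B3LYP-D3(BJ)/def2-SVP in the gas phase.

Now walk along the kinds of energy, starting from that bare value. With the zero-point term included, the step has a barrier that comes to 36.7 kcal/mol in electronic energy with zero-point energy above the separated molecules at ωB97M-V/def2-TZVP//B3LYP-D3(BJ)/def2-SVP in the gas phase. Enthalpy comes next, and the step has a barrier that comes to 36.3 kcal/mol in enthalpy above the separated molecules at ωB97M-V/def2-TZVP//B3LYP-D3(BJ)/def2-SVP in the gas phase.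

Next comes the quantity that enters the rate constant in transition-state theory: the difference in thermodynamic potential, at constant temperature and pressure, between the transition state and the starting state. The first version gives the step a barrier that comes to 48.5 kcal/mol in free energy (harmonic, 1 atm) above the separated molecules at ωB97M-V/def2-TZVP//B3LYP-D3(BJ)/def2-SVP in the gas phase. Treat the low modes differently, and the step has a barrier that comes to 49.2 kcal/mol in free energy (low modes after Grimme, 1 atm) above the separated molecules at ωB97M-V/def2-TZVP//B3LYP-D3(BJ)/def2-SVP in the gas phase. Move to the other standard state, and the first version gives a barrier that comes to 46.6 kcal/mol in free energy (harmonic, 1 M) above the separated molecules at ωB97M-V/def2-TZVP//B3LYP-D3(BJ)/def2-SVP in the gas phase. The second version gives a barrier that comes to 47.3 kcal/mol in free energy (low modes after Grimme, 1 M) above the separated molecules at ωB97M-V/def2-TZVP//B3LYP-D3(BJ)/def2-SVP in the gas phase.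

All of these are counted from the separated molecules. From where else can the count begin? The two partners also form a complex, and that gives a second zero. Counted from the complex of the two partners the barrier in electronic energy at B3LYP-D3(BJ)/def2-SVP in the gas phase is 7.1 kcal/mol higher than counted from the separated molecules. One caution: in a basis of this size each partner borrows the other's basis functions once the two are close, which lowers the complex and the transition state by a few kcal/mol against the separated molecules (basis-set superposition). Now return to the setting we began with, and keep the complex as the zero. There the step has a barrier that comes to 41.7 kcal/mol in electronic energy above the complex of the two partners at ωB97M-V/def2-TZVP//B3LYP-D3(BJ)/def2-SVP in the gas phase. Among the free energies, the step has a barrier that comes to 42.3 kcal/mol in free energy (low modes after Grimme, 1 atm) above the complex of the two partners at ωB97M-V/def2-TZVP//B3LYP-D3(BJ)/def2-SVP in the gas phase.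

Where does all this lead? The step ends at `C(=C\c1ccco1)/B1OCCO1`. The step has a -49.4 kcal/mol reaction energy in electronic energy between the minima at the two ends of the path at B3LYP-D3(BJ)/def2-SVP in the gas phase. It also has a -47.7 kcal/mol reaction energy in electronic energy between the minima at the two ends of the path at ωB97M-V/def2-TZVP//B3LYP-D3(BJ)/def2-SVP in the gas phase.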